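How high is the climb when three partners have to share one elementary step? Look at the reaction as drawn, and keep your eye on the labels: `O=c1oc(c(CC[C@@H]([OH:3])C)c(OC)c1)C.c1c[n+:2]([C:5](=O)C)cn1C.C([O-:1])(C)=O>>O(C)c1cc(oc(c1CC[C@@H]([O:3][C:5](=O)C)C)C)=O.[OH:1]C(C)=O.c1n(cc[n:2]1)C`. The change drawn is an acyl transfer from an acyl imidazolium ion to an alcohol, with a carboxylate taking the proton.

What can you read off the structures? In the substrate, O3 carries H3 and sits on a carbon that also bears a methyl group. A chain of two methylene groups links that carbon to a ring. The ring has six atoms and bears a methoxy group. Now turn to the acetyl methylimidazolium. There, C5 is the carbonyl carbon of the acetyl group, bonded to its methyl group, its oxygen and N2, and N2 bears the formal positive charge. That ring has five atoms. In the acetate, O1 bears the formal negative charge. The products, as drawn, are all neutral.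

Which bonds change? O3-C5 forms, and H3-O1 forms. C5-N2 breaks, and O3-H3 breaks. So the alcohol oxygen gives up its hydrogen to the acetate and takes on the acetyl group, and the ring nitrogen loses that group.

What do you ask of the transition state? How long are these bonds there? Does H3 stand closer to O3 or to O1? And where does C5 stand between O3 and N2? The saddle point shows lengths of 1.87 Å for O3-C5 and 1.18 Å for H3-O1 and 1.53 Å for C5-N2 and 1.24 Å for O3-H3. Set that beside the reactant, which has a C5-N2 distance of 1.47 Å at the start of the path and O3-H3 at 1.00 Å at the path's start. The product has O3-C5 at 1.36 Å at the product end of the path and H3-O1 at 0.98 Å at the path's end.

You want a second measure of each bond, and a word on it comes here: the Wiberg bond orders are those of GFN2-xTB. For the bonds that form, the transition state has a bond order of 0.41 for O3-C5 in the transition state and a bond order of 0.46 for H3-O1. For the bonds that break, the same structure has a bond order of 0.80 for C5-N2 and a bond order of 0.37 for O3-H3.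

Now for the energies, and note that barriers are counted from the minimum on the reactant side, in gas-phase electronic energy; at the reactant end the molecules form one complex. The energies and geometries are those of OrbMol v2, which is a neural network potential. The potential approximates ωB97M-V with def2-TZVPD. Electronic energies were corrected by a small network trained on related steps at the potential's target DFT level.

So how high is the climb? The calculation returns a 6.4 kcal/mol barrier. And what of the other side of the saddle point? The step as drawn has a -23.1 kcal/mol reaction energy, from the first minimum to the last, with the products together as one complex. The barrier starts from a single conformer and arrangement of the partners, and a lower one may exist. The electronic energies include no zero-point energy, and a hydrogen moves in this step. At the end of this path the imidazole has left the carbon; a shallow tetrahedral adduct on the way is not ruled out at the reference level.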